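`CC(C)(C)[C:4]#[N+:9][S-:3].[CH:8]#[CH:7]`

Start with what the drawing demands, and claim nothing beyond it. Two bonds have to be made: C4-C8 and S3-C7. No bond has to break outright. Two others, C4-N9 and C8-C7, are drawn triple at the start and stand in a ring at the end, and their order has to come down. The product as drawn is a five-membered ring with sulfur and nitrogen side by side.

Partner A is `CC(C)(C)[C:4]#[N+:9][S-:3]`, which bears S3, C4 and N9, and partner B is `[CH:8]#[CH:7]`, which bears C7 and C8. The tert-butyl group sits on C4, one of the reacting atoms. N9 carries the formal positive charge and S3 the formal negative one. C7 and C8 carry one hydrogen each.

What has to be known? Does an intermediate stand between the partners and the ring, or is there a single passage? The path runs in one stage.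

Next, the geometry of the saddle point. The optimised structure has C4-C8 at 2.30 Å and S3-C7 at 2.78 Å at the transition state. The finished ring has C4-C8 at 1.44 Å at the product end of the path and S3-C7 at 1.72 Å.

A length alone leaves open how far a bond has come. Bond orders have to settle that, and here bond orders are Wiberg bond orders in the IAO basis and charges are IAO charges, at B3LYP-D3(BJ)/def2-SVP. The new bonds show a bond order of 0.23 for C4-C8 at the transition state and a bond order of 0.22 for S3-C7. As a share of the whole change, C4-C8 stands at 19% of its change in bond order, and S3-C7 stands at 17% of its change in bond order. Is one of the new bonds further along than the other? C4-C8 and S3-C7 are about equally far along at the transition state. And the two bonds drawn triple? The same structure has a bond order of 2.22 for C4-N9 at the transition state and a bond order of 2.70 for C8-C7. Where, then, does the saddle point lie between reactant and product? This is an early transition state.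

Which partner gives electrons on the way there? Partner A has given up 0.05 e of charge at the transition state, and partner B has taken up 0.05 e of charge at the transition state. The sulfur end of partner A deserves a check of its own: the path takes it from S3 with a charge of -0.15 e at the reactant end of the path to S3 with a charge of -0.01 e at the transition state.

Only now comes the question of height, and the convention has to be fixed for it: barriers are counted from the complex of the two partners; unless something else is named they are given in electronic energy, in the gas phase, at B3LYP-D3(BJ)/def2-TZVP//B3LYP-D3(BJ)/def2-SVP. For this step the calculation finds a barrier in electronic energy above the complex of the two partners at B3LYP-D3(BJ)/def2-TZVP//B3LYP-D3(BJ)/def2-SVP in the gas phase that comes to 13.4 kcal/mol.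

What does it cost to bend each partner into shape, and what comes back from their contact? The 11.8 kcal/mol of electronic energy to distort partner A, the 5.5 kcal/mol of electronic energy to distort partner B and the electronic interaction energy of -11.7 kcal/mol between them add up to the barrier of 5.6 kcal/mol in electronic energy above the separated molecules at B3LYP-D3(BJ)/def2-SVP in the gas phase.

Where does the step end, once the ring is closed? The path finishes with a reaction energy in electronic energy between the minima at the two ends of the path at B3LYP-D3(BJ)/def2-TZVP//B3LYP-D3(BJ)/def2-SVP in the gas phase that comes to -73.8 kcal/mol.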